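Look at the two ends of the step as drawn: `C[C:4]([CH3:1])=[CH:8][C-:6](C)[N+:2]#[C:3]c1c(F)c(F)c(F)c(F)c1F>>C[C:4](=[CH2:1])/[CH:8]=[C:6](C)\[N:2]=[CH:3]\c1c(F)c(F)c(F)c(F)c1F`. What sits on and around the reacting atoms? C1 is a methyl carbon on C4, and C4 carries a second methyl group and is double-bonded to C8. C8 bears one hydrogen and is joined to C6. C6 carries a methyl group and the formal negative charge, and it is bonded to N2, which carries the formal positive charge. N2 is triple-bonded to C3, and C3 bears a phenyl ring with five fluorine atoms. Where does the moving hydrogen start and end? H1 starts on C1 and ends on C3, at the other end of that chain. As drawn, from left to right, this step is a [1,6] shift of hydrogen from a methyl group, cis to the dipole on the far carbon of the vinyl group, to the nitrile carbon of a C-vinyl nitrile ylide, giving a 2-azatriene. You can read the bond changes off the drawing: H1-C3 forms and H1-C1 breaks. C1-C4 rises to a double bond, C8-C6 rises to a double bond, C4-C8 drops to a single bond, and N2-C3 drops to a double bond.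

That leaves two open questions for you. How high is the saddle point on this path, and how far does that number differ from one level to the next? The saddle point and the minima on both sides were optimised at B3LYP-D3(BJ)/def2-SVP, and every other level is a single point on those structures. The setting, unless another is named: electronic energy, B3LYP-D3(BJ)/def2-SVP, the gas phase, with a barrier measured from the reactant at its lowest located minimum. What does the geometry's own level give for the climb? In the calculation, the step has a barrier that comes to 10.7 kcal/mol above the reactant at its lowest located minimum, in electronic energy at B3LYP-D3(BJ)/def2-SVP in the gas phase. And the product? The calculation finds a reaction energy of -23.9 kcal/mol between the reactant and the product, each at its lowest located minimum, in electronic energy at B3LYP-D3(BJ)/def2-SVP in the gas phase.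

Now keep the structures and take the single points, one level after another. Next comes B3LYP/6-31G(d), where the step has a barrier that comes to 12.1 kcal/mol above the reactant at its lowest located minimum, in electronic energy at B3LYP/6-31G(d)//B3LYP-D3(BJ)/def2-SVP in the gas phase. For the product end, the same single points give a reaction energy of -24.5 kcal/mol between the reactant and the product, each at its lowest located minimum, in electronic energy at B3LYP/6-31G(d)//B3LYP-D3(BJ)/def2-SVP in the gas phase. How far apart are the two barriers? With B3LYP-D3(BJ)/def2-SVP as the reference, B3LYP/6-31G(d)//B3LYP-D3(BJ)/def2-SVP gives a barrier, counted from the reactant at its lowest located minimum, that is 1.4 kcal/mol higher, in electronic energy in the gas phase.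

That leaves PBE0-D3(BJ)/def2-TZVP, where the step has a barrier that comes to 10.0 kcal/mol above the reactant at its lowest located minimum, in electronic energy at PBE0-D3(BJ)/def2-TZVP//B3LYP-D3(BJ)/def2-SVP in the gas phase. The product end now comes with a reaction energy of -23.8 kcal/mol between the reactant and the product, each at its lowest located minimum, in electronic energy at PBE0-D3(BJ)/def2-TZVP//B3LYP-D3(BJ)/def2-SVP in the gas phase. And how far apart are these two barriers? With B3LYP-D3(BJ)/def2-SVP as the reference, PBE0-D3(BJ)/def2-TZVP//B3LYP-D3(BJ)/def2-SVP moves the barrier, counted from the reactant at its lowest located minimum, by no more than 0.7 kcal/mol, in electronic energy in the gas phase: the two values count as about the same.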